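`CCOC(=O)[N-:7]/[N+:9](C)=[N:8]/C.C[C:3]#[CH:5]>>CCOC(=O)[N:7]1[N:9](C)[N:8](C)[CH:5]=[C:3]1C`

`CCOC(=O)[N-:7]/[N+:9](C)=[N:8]/C.FC(F)(F)[C:3]#[CH:5]>>CCOC(=O)[N:7]1[N:9](C)[N:8](C)[CH:5]=[C:3]1C(F)(F)F`

The pair shown is made of two reactions of a single class: each time, from left to right as drawn, a 1,3-dipolar cycloaddition of an azimine to an alkyne.

Same in both: the left-hand side holds the azimine, a chain of three nitrogens running N7, N9, N8. N7 carries the ethyl ester group and the formal minus charge, N9 carries a methyl group and the formal plus charge, and N8 carries a methyl group. Beside it stands an alkyne, with C3 triple-bonded to C5 and a hydrogen on C5. The right-hand side is one molecule, a five-membered ring of N7, N9, N8, C5 and C3, with no formal charges on it.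

Two bonds form, in both members: N8-C5 and N7-C3. N8-N9 drops to a single bond. C5-C3, triple on the left-hand side, is a double bond on the right-hand side. Nothing is lost outright: every pair of atoms bonded on the left-hand side is still bonded on the right-hand side.

The one group that differs is the group on C3: a methyl group in the methyl member, a trifluoromethyl group in the trifluoromethyl member. It stands on C3 on both sides, directly on an atom whose bonds change. In the ring, that puts it on the carbon bonded to N7, the nitrogen with the ester group.

Right-hand side less left-hand side, taken between the separate, relaxed molecules of the two sides: that is either member's reaction energy; which member has the lower, that is the more negative, reaction energy is said only for differences above 1.0 kcal/mol; the four numbers rest on the structures optimised at B3LYP-D3(BJ)/def2-SVP, on which the harmonic frequencies are computed at the same level; what is compared throughout is the reaction energy at B3LYP-D3(BJ)/def2-SVP in the gas phase; zero-point correction means adding, for each molecule, the energy that its harmonic vibrations keep at absolute zero.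

In electronic energy the reaction energy of the methyl member is -64.0 kcal/mol and that of the trifluoromethyl member -68.0 kcal/mol, so that the trifluoromethyl member lies 4.0 kcal/mol lower.

In the zero-point-corrected energy, -59.5 kcal/mol is computed as the reaction energy of the methyl member, -64.3 kcal/mol as that of the trifluoromethyl member: the trifluoromethyl member is lower in reaction energy by 4.8 kcal/mol.

On paper, the trifluoromethyl member's reaction forwards and the methyl member's backwards add up to an exchange, whose energy is the trifluoromethyl member's reaction energy less the methyl member's.

The methyl member's reaction energy shifts by +4.5 kcal/mol between electronic energy and the zero-point-corrected energy; the trifluoromethyl member's shifts by +3.7 kcal/mol; the difference reads -4.0 kcal/mol in electronic energy and -4.8 kcal/mol in the zero-point-corrected energy and so changes by 0.8 kcal/mol.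

For this class the count runs over 590 pairs, which draw on 390 reactions: a reaction energy shifts by 4.0 kcal/mol in the median, a difference by 0.2 kcal/mol (sizes only); eight in ten differences change by 0.4 kcal/mol at most; for the 463 pairs that can be ranked in electronic energy, the ranking in the zero-point-corrected energy is the same in 447, reversed in none and too close to call in 16; the pairs counted for the class include this pair.

Given a further pair from this class, no correction is applied: the difference in electronic energy is taken over in the zero-point-corrected energy, and eight times out of ten that misses by 0.4 kcal/mol or less; the ranking is kept in 447 of 463 ranked pairs; for a single reaction energy the median shift is 4.0 kcal/mol: at least twice a difference's 0.2 kcal/mol; agreement between the two settings is counted; the accuracy of the harmonic treatment is a separate matter.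

Held against that rule, this pair's difference changes by 0.8 kcal/mol, outside the rule's 0.4 kcal/mol; in electronic energy as in the zero-point-corrected energy, the lower reaction energy belongs to the trifluoromethyl member.

How often such an estimate holds was counted on some computed cases of the class; for further cases it may hold less often.

On the same geometries the more reliable ωB97M-V/def2-TZVP gives electronic reaction energies of -62.3 kcal/mol for the methyl member and -65.9 kcal/mol for the trifluoromethyl member.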